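Which bonds have to be made and broken, and between which labelled atoms, in `[N-:3]=[N+:5]=[O:9].COc1ccc(C[C:8]#[CH:2])cc1>>COc1ccc(C[c:8]2[o:9][n:5][n:3][cH:2]2)cc1`? The step drawn here, read from left to right, is a 1,3-dipolar cycloaddition of nitrous oxide to an alkyne. Two bonds have to be made, O9-C8 and N3-C2. Nitrous oxide, `[N-:3]=[N+:5]=[O:9]`, is a chain of three atoms: N3 at one end carries the formal negative charge, N5 in the middle carries the formal positive charge, and O9 at the other end is double-bonded to N5. The alkyne `[CH:2]#[C:8]Cc1ccc(OC)cc1` has its triple bond at the end of the chain, between C2 and C8. C2 carries a hydrogen, and C8 carries a methylene group joined to a benzene ring with a methoxy group in the para position. The oxygen end of the chain meets the carbon with the methylene group, and the nitrogen end meets the carbon with the hydrogen. Of the bonds already present, none breaks: O9-N5 drops to a single bond, and C8-C2 is a double bond in the product as written with alternating bonds. In the product `COc1ccc(C[c:8]2[cH:2][n:3][n:5][o:9]2)cc1`, the atoms C8, O9, N5, N3 and C2, in that sequence, make a five-membered ring, with the methylene group as its substituent at C8. One level serves throughout, B3LYP-D3(BJ)/def2-SVP, and the energies are electronic; nothing was optimised in a solvent model: the gas-phase geometries are kept, and the energy in such a model is computed on them as they are; every barrier is taken from the separated molecules. This step's barrier stands at 22.0 kcal/mol in the gas phase and at 23.6 kcal/mol in a conductor-like polarizable continuum model of acetonitrile: a change of +1.6 kcal/mol. Across the 99 steps counted in this class, a median shift of +1.7 kcal/mol is found, and a span of +1.3 kcal/mol to +2.3 kcal/mol for eight of ten; this step belongs to those counted and lies within that span. Turning to a further step of this class, the class's rule gives that step's barrier in the conductor-like model of acetonitrile as the one in the gas phase plus 1.7 kcal/mol, plus or minus 0.6 kcal/mol, the farthest that the span runs from its median; the margin takes up the spread of the shift: how near a continuum model comes to a real solvent is another matter. Worked through for this step, 22.0 kcal/mol plus 1.7 kcal/mol equals 23.7 kcal/mol, and the calculation in the conductor-like model of acetonitrile has 23.6 kcal/mol; the gap, 0.1 kcal/mol, lies inside the margin; the barrier in the gas phase, left as it is, lies 1.6 kcal/mol from the value computed in the conductor-like model of acetonitrile.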